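The structures come first: `CC(=O)c1ccc([C:9](=[CH2:7])[N-:5][N+:6]#[C:8]C)cc1>>CC(=O)c1ccc([C:9]2=[N:5][N:6]=[C:8](C)[CH2:7]2)cc1`. C9 carries the methylene end C7, N5 and a benzene ring with an acetyl group para to it. N5 bears the formal negative charge and N6 the formal positive charge. C8 is triply bonded to N6 and carries a methyl group. As drawn, C8-C7 forms, C9-C7 drops to a single bond and N5-C9 rises to a double bond. C8-N6 is drawn triple on the left and double on the right. The product holds a five-membered ring. The step drawn here, read from left to right, is a 1,5-electrocyclisation of an N-vinyl nitrile imine.

How high is the barrier of this step? And before that can be answered, what has to be known: which kind of energy, counted from where, with which method?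

Barriers are counted from the reactant at its lowest located minimum; unless something else is named they are given in electronic energy, in the gas phase, at ωB97M-V/def2-TZVP//B3LYP-D3(BJ)/def2-SVP. On that footing the calculation arrives at a barrier in electronic energy above the reactant at its lowest located minimum at ωB97M-V/def2-TZVP//B3LYP-D3(BJ)/def2-SVP in the gas phase that comes to 14.6 kcal/mol.

A bare electronic energy leaves out vibration, so that is the next thing to ask about. Zero-point energy is the vibrational energy a molecule retains even in its lowest vibrational state. With it counted, the step shows a barrier in electronic energy with zero-point energy above the reactant at its lowest located minimum at ωB97M-V/def2-TZVP//B3LYP-D3(BJ)/def2-SVP in the gas phase that comes to 13.9 kcal/mol. Going from electronic energy to electronic energy with zero-point energy at B3LYP-D3(BJ)/def2-SVP in the gas phase moves the barrier, counted from the reactant at its lowest located minimum, by 0.7 kcal/mol, which counts as about the same.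

What about enthalpy? Here the step has a barrier in enthalpy above the reactant at its lowest located minimum at ωB97M-V/def2-TZVP//B3LYP-D3(BJ)/def2-SVP in the gas phase that comes to 13.2 kcal/mol. Going from electronic energy to enthalpy at B3LYP-D3(BJ)/def2-SVP in the gas phase lowers the barrier, counted from the reactant at its lowest located minimum, by 1.4 kcal/mol.

Free energy asks for two further choices, and each needs checking. With harmonic modes, the saddle point stands at a barrier in free energy (harmonic, 1 atm) above the reactant at its lowest located minimum at ωB97M-V/def2-TZVP//B3LYP-D3(BJ)/def2-SVP in the gas phase that comes to 15.9 kcal/mol. Going from electronic energy to free energy (harmonic, 1 atm) at B3LYP-D3(BJ)/def2-SVP in the gas phase raises the barrier, counted from the reactant at its lowest located minimum, by 1.3 kcal/mol.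

What of the low modes? Treated after Grimme, they give a barrier in free energy (low modes after Grimme, 1 atm) above the reactant at its lowest located minimum at ωB97M-V/def2-TZVP//B3LYP-D3(BJ)/def2-SVP in the gas phase that comes to 15.0 kcal/mol. Going from electronic energy to free energy (low modes after Grimme, 1 atm) at B3LYP-D3(BJ)/def2-SVP in the gas phase moves the barrier, counted from the reactant at its lowest located minimum, by 0.4 kcal/mol, which counts as about the same.

And the standard state? The harmonic treatment gives a barrier in free energy (harmonic, 1 M) above the reactant at its lowest located minimum at ωB97M-V/def2-TZVP//B3LYP-D3(BJ)/def2-SVP in the gas phase that comes to 15.9 kcal/mol. The Grimme treatment gives a barrier in free energy (low modes after Grimme, 1 M) above the reactant at its lowest located minimum at ωB97M-V/def2-TZVP//B3LYP-D3(BJ)/def2-SVP in the gas phase that comes to 15.0 kcal/mol.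

A sceptic also asks how much hangs on the method, with the geometries held fixed. On the geometries optimised at B3LYP-D3(BJ)/def2-SVP, the saddle point's and those of the minima on both sides, the barrier in electronic energy above the reactant at its lowest located minimum in the gas phase comes to 17.5 kcal/mol at B3LYP-D3(BJ)/def2-SVP, 16.3 kcal/mol at B3LYP-D3(BJ)/def2-TZVP, 17.4 kcal/mol at M06-2X/6-311+G(d,p), 18.5 kcal/mol at M06-2X/def2-TZVP and 14.6 kcal/mol at ωB97M-V/def2-TZVP. Set against B3LYP-D3(BJ)/def2-SVP, B3LYP-D3(BJ)/def2-TZVP//B3LYP-D3(BJ)/def2-SVP lowers the barrier, counted from the reactant at its lowest located minimum, by 1.2 kcal/mol, both in electronic energy in the gas phase. Set against B3LYP-D3(BJ)/def2-SVP, M06-2X/6-311+G(d,p)//B3LYP-D3(BJ)/def2-SVP moves the barrier, counted from the reactant at its lowest located minimum, by 0.1 kcal/mol, which counts as about the same, both in electronic energy in the gas phase.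

One question remains about the barrier: what does a surrounding continuum do to it? Going from the gas phase to a conductor-like polarizable continuum model of acetonitrile at B3LYP-D3(BJ)/def2-SVP, in electronic energy, moves the barrier, counted from the reactant at its lowest located minimum, by 0.3 kcal/mol, which counts as about the same, and going from the gas phase to the SMD (solvation model based on density) continuum model of acetonitrile at B3LYP-D3(BJ)/def2-SVP, in electronic energy, moves the barrier, counted from the reactant at its lowest located minimum, by 0.2 kcal/mol, which counts as about the same. Going from the gas phase to a conductor-like polarizable continuum model of toluene at B3LYP-D3(BJ)/def2-SVP, in electronic energy, moves the barrier, counted from the reactant at its lowest located minimum, by 0.1 kcal/mol, which counts as about the same, and going from the gas phase to the SMD (solvation model based on density) continuum model of toluene at B3LYP-D3(BJ)/def2-SVP, in electronic energy, moves the barrier, counted from the reactant at its lowest located minimum, by 0.5 kcal/mol, which counts as about the same.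

Where does the step lead? The step shows a reaction energy of -51.3 kcal/mol in electronic energy between the minima at the two ends of the path at ωB97M-V/def2-TZVP//B3LYP-D3(BJ)/def2-SVP in the gas phase. It also shows a reaction energy of -41.0 kcal/mol in electronic energy between the minima at the two ends of the path at B3LYP-D3(BJ)/def2-SVP in the gas phase.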